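What happens to the barrier of this step when the same structures go through a second kind of calculation?

Start with the drawing and the groups on and next to its reacting atoms: `C[Si](C)(C)C[C@H:7]1[CH:4]=[C:8](C)[O:3]1>>C[Si](C)(C)C/[CH:7]=[CH:4]/[C:8](C)=[O:3]`. C8 carries a methyl group and C4 carries one hydrogen. C7 carries one hydrogen and a trimethylsilylmethyl group, a methylene that links C7 to a silicon atom with three methyl groups on it. That silicon atom stands one carbon away from C7 and outside the ring.

The step drawn here, read from left to right, is a four-electron ring opening of a 2H-oxete.

The reactant, `C[C:8]1=[CH:4][C@H:7](C[Si](C)(C)C)[O:3]1`, holds a four-membered ring made of one oxygen and three carbons. Going round it, O3 is bonded to C7 and to C8, C7 is bonded to C4, and C4 is joined to C8 by the ring's double bond. C7 is the one saturated carbon of the ring, and it is a stereocentre, drawn with a defined configuration.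

One bond of the ring is lost: O3-C7 breaks, and the ring opens into a chain. No new connection arises between atoms that were apart, and every hydrogen and every group stays on its atom. The other three bonds change in order. O3-C8 rises to a double bond, which makes C8 a ketone carbon bearing its methyl group. C4-C7 rises to a double bond, drawn trans, and C8-C4 drops to a single bond. The product is `C[C:8](=[O:3])/[CH:4]=[CH:7]/C[Si](C)(C)C`, in which C7 is no longer a stereocentre.

On geometries from B3LYP-D3(BJ)/def2-SVP throughout: electronic energies in the gas phase, with barriers from the reactant at its lowest located minimum. At B3LYP/def2-SVP this step's barrier is 17.4 kcal/mol, at B3LYP-D3(BJ)/def2-SVP 16.0 kcal/mol: a move by -1.4 kcal/mol. That move has a median of -0.5 kcal/mol in its class (206 steps computed alike) and runs from -0.9 kcal/mol to 0.0 kcal/mol in eight of ten: this step lies under the lower end of that span. The class's median move, -0.5 kcal/mol, is small: what counts on a next step of this class computed alike is the allowance: the barrier at B3LYP/def2-SVP with the median added came within 0.5 kcal/mol of the barrier at B3LYP-D3(BJ)/def2-SVP in eight of ten or more of these steps. For this step the sum did not come within the allowance: 16.9 kcal/mol, 0.9 kcal/mol from its barrier at B3LYP-D3(BJ)/def2-SVP.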